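As drawn, the diene `[CH2:9]=[C:4](C)/[CH:2]=[CH:8]/Cl` carries a methyl group on C4 and a chlorine atom on C8, while C9 is an unsubstituted methylene end. In the partner `[CH2:7]=[CH:3]C(N)=O` the carboxamide group sits on C3, and C7 is again a plain methylene carbon. The two molecules join to the cyclohexene `C[C:4]1=[CH:2][C@H:8](Cl)[C@H:3](C(N)=O)[CH2:7][CH2:9]1`. C9-C7 forms and C8-C3 forms, so the carbon with the chlorine becomes bonded to the carbon with the carboxamide group. C9-C4, C2-C8 and C7-C3 each drop to a single bond, and C4-C2 rises to a double bond. At the saddle point the reacting atoms make up a ring of six, in the endo arrangement, with the carbonyl group of the carboxamide s-cis to the reacting C7-C3 double bond.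

From these structures the forecaster reasoned that the unsubstituted parent cycloaddition should serve as the reference for the barrier. It reasoned that the carboxamide group would bring the barrier down, and that the methyl group on the diene would help further. The chlorine was expected to do little electronically, while it was thought to hamper the bond at its own carbon. For the reaction energy the forecaster argued that trading two pi bonds for two sigma bonds should release much energy. It thought that the neighbouring chlorine and carboxamide group would take some of this back.

A convention comes before the energies: unless something else is named, an energy here is an electronic energy at ωB97M-V/def2-TZVP on geometries from B3LYP-D3(BJ)/def2-SVP in the gas phase, and a barrier is counted from the separated molecules. For this saddle point the calculation finds a 15.6 kcal/mol barrier in electronic energy above the separated molecules at ωB97M-V/def2-TZVP//B3LYP-D3(BJ)/def2-SVP in the gas phase. Concerning that number, the blind forecast of 17.0 kcal/mol for the barrier in electronic energy above the separated molecules at ωB97M-V/def2-TZVP//B3LYP-D3(BJ)/def2-SVP in the gas phase was 1.4 kcal/mol too high, which counts as a hit. The product side lies at a -47.9 kcal/mol reaction energy in electronic energy between the separate, relaxed molecules of the two sides at ωB97M-V/def2-TZVP//B3LYP-D3(BJ)/def2-SVP in the gas phase. The blind forecast of -38.0 kcal/mol for the reaction energy in electronic energy between the separate, relaxed molecules of the two sides at ωB97M-V/def2-TZVP//B3LYP-D3(BJ)/def2-SVP in the gas phase was 9.9 kcal/mol too high.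

The same saddle point can be counted from another zero. From the complex, the climb comes out as a 19.4 kcal/mol barrier in electronic energy above the complex of the two partners at ωB97M-V/def2-TZVP//B3LYP-D3(BJ)/def2-SVP in the gas phase. At the level of the geometries, counted from the complex of the two partners the barrier in electronic energy at B3LYP-D3(BJ)/def2-SVP in the gas phase is 6.4 kcal/mol higher than counted from the separated molecules. One caution: in a basis of this size each partner borrows the other's basis functions once the two are close, which lowers the complex and the transition state by a few kcal/mol against the separated molecules (basis-set superposition).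

Next comes the choice of level: keeping the structures of the saddle point and of the minima on both sides as B3LYP-D3(BJ)/def2-SVP gave them, the barrier in electronic energy above the separated molecules in the gas phase is 7.6 kcal/mol at B3LYP-D3(BJ)/def2-SVP, 8.1 kcal/mol at B3LYP-D3(BJ)/6-31G(d), 12.5 kcal/mol at M06-2X/6-311+G(d,p), 10.0 kcal/mol at PBE0-D3(BJ)/def2-TZVP and 15.6 kcal/mol at ωB97M-V/def2-TZVP. Against the geometry's own level, in electronic energy in the gas phase, the change from B3LYP-D3(BJ)/def2-SVP to B3LYP-D3(BJ)/6-31G(d)//B3LYP-D3(BJ)/def2-SVP moves the barrier, counted from the separated molecules, by 0.5 kcal/mol, which counts as about the same. For the next functional, in electronic energy in the gas phase, the change from B3LYP-D3(BJ)/def2-SVP to M06-2X/6-311+G(d,p)//B3LYP-D3(BJ)/def2-SVP raises the barrier, counted from the separated molecules, by 4.9 kcal/mol. Likewise, in electronic energy in the gas phase, the change from B3LYP-D3(BJ)/def2-SVP to PBE0-D3(BJ)/def2-TZVP//B3LYP-D3(BJ)/def2-SVP raises the barrier, counted from the separated molecules, by 2.4 kcal/mol.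

The medium remains. In the polar case, going from the gas phase to the SMD (solvation model based on density) continuum model of acetonitrile at B3LYP-D3(BJ)/def2-SVP, in electronic energy, raises the barrier, counted from the separated molecules, by 2.2 kcal/mol. With the other medium, going from the gas phase to the SMD (solvation model based on density) continuum model of toluene at B3LYP-D3(BJ)/def2-SVP, in electronic energy, raises the barrier, counted from the separated molecules, by 1.5 kcal/mol.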